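The two paths discussed here have the same beginning and the same end. The reactant is `c1cncc(/[CH:1]=[CH:7]/[O:6][CH2:5][CH:9]=[CH2:4])c1` and the product is `c1cncc([C@@H:1]([CH2:4][CH:9]=[CH2:5])[CH:7]=[O:6])c1`, and the whole change can be written as `c1cncc(/[CH:1]=[CH:7]/[O:6][CH2:5][CH:9]=[CH2:4])c1>>c1cncc([C@@H:1]([CH2:4][CH:9]=[CH2:5])[CH:7]=[O:6])c1`. Read along the chain of the reactant, the atoms run from C1, which carries the pyridine ring, through C7, O6, C5 and C9 to the terminal carbon C4. A double bond joins C1 to C7 and another joins C9 to C4, while the oxygen O6 links C7 to C5.

In the product, C1 is bonded to C4 and keeps the pyridine ring. C7 is now the carbon of an aldehyde group, and C5 has become the terminal carbon of a double bond to C9. C1 thereby carries four different groups, and the product is drawn with one definite configuration at that centre. The pyridine ring stands outside the set of changing bonds.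

Six bonds are involved, on either path, in one reaction step. C1-C4 forms and O6-C5 breaks. C7-O6 rises to a double bond, C5-C9 rises to a double bond, C1-C7 drops to a single bond and C9-C4 drops to a single bond. At the transition state the reacting atoms form a ring of six atoms: C1, C7, O6, C5, C9 and C4. The two paths make and break the very same bonds, and they go by different names. That ring is a boat on one path and a chair on the other.

Throughout this discussion, by bond order is meant the Wiberg bond order in the IAO basis, by charge the IAO charge, at B3LYP-D3(BJ)/def2-SVP. Three matters are open. Does one of the two bonds run ahead of the other at each transition state, and is it the same bond on both paths? How high is each barrier? And in which features do the two transition states differ?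

Take the boat path. Of the forming bond C1-C4 and the breaking bond O6-C5, which has come further at its saddle point? The calculation finds that at the boat transition state, O6-C5 is further along than C1-C4. Now take the chair path. In the optimised structure, O6-C5 is further along than C1-C4 at the chair transition state. Where does each saddle point stand between reactant and product? Here, the transition state is central in both paths.

Drawn structures alone leave the height of each saddle point open, and the energies have to come from the calculation. Unless something else is named, an energy here is an electronic energy at ωB97M-V/def2-TZVP on geometries from B3LYP-D3(BJ)/def2-SVP in the gas phase, and a barrier is counted from the reactant at its lowest located minimum. Both paths lead to the product drawn above, and in the calculation the reaction energy in electronic energy between the separate, relaxed molecules of the two sides at ωB97M-V/def2-TZVP//B3LYP-D3(BJ)/def2-SVP in the gas phase on the boat path, -15.7 kcal/mol, and that on the chair path, -15.7 kcal/mol, are about the same. The barriers are the next thing to ask about. Going from the boat path to the chair path lowers the barrier in electronic energy above the reactant at its lowest located minimum at ωB97M-V/def2-TZVP//B3LYP-D3(BJ)/def2-SVP in the gas phase by 4.5 kcal/mol, from 36.5 kcal/mol to 32.0 kcal/mol. On these two barriers, the chair path is favoured over the boat path, of the paths computed.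

In which features do the two transition states differ? Start with what they share: the two paths are about the same in the mean share of their change in bond order that the two forming and breaking bonds have made, the charge on C1, the charge on O6, the charge on C5 and the charge on C4, all at the transition state. Next comes the synchronicity of each saddle point, the one measure of the bond changes at which the comparison separates them. The synchronicity at the boat transition state, 0.58, is smaller than that at the chair transition state, 0.66.

One further question concerns the energies themselves. How do the two barriers compare with the method that produced the geometries? In the calculation, the barrier in electronic energy above the reactant at its lowest located minimum at B3LYP-D3(BJ)/def2-SVP in the gas phase on the boat path, 30.3 kcal/mol, is higher than that on the chair path, 27.3 kcal/mol.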